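The question is which carbon of `O=[N+]([O-])c1ccc([C:5]#[N+:1][CH2-:2])cc1` joins which carbon of `CC[C:9]#[CH:4]`, and what the calculation says about the two ways of joining them.

Two new carbon-carbon bonds have to be made, and as drawn no bond breaks. Either C5-C9 forms with C2-C4, or C5-C4 forms with C2-C9. In the first molecule, C5 carries the nitrophenyl ring and is triply bonded to N1, which bears a formal positive charge. C2 is the methylene end, joined to N1 and bearing a formal negative charge. In the second molecule, C9 carries the ethyl group and C4 carries the hydrogen of the triple bond. The chain of C2, N1 and C5 spans that triple bond on either path. The carbons C9 and C4, triply bonded in the reactant, are doubly bonded in each product, and C5 and N1 are doubly bonded there as well. The nitro group and the ethyl group stay untouched in both drawings.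

Both products, `CC[C:9]1=[CH:4][CH2:2][N:1]=[C:5]1c1ccc([N+](=O)[O-])cc1` and `CC[C:9]1=[CH:4][C:5](c2ccc([N+](=O)[O-])cc2)=[N:1][CH2:2]1`, hold a ring of five atoms. They differ in what stands next to what. With C5 on C9, the carbons bearing the nitrophenyl ring and the ethyl group are neighbours in the ring; with C5 on C4, the carbon C4 stands between them. The pairing of C5 with C9 goes by the name substituted carbon at substituted carbon, the pairing of C5 with C4 by the name substituted carbon at unsubstituted carbon.

Three questions are open. How far apart are the atoms of each new bond at the transition state? Are the two new bonds of a path equally far along there? How high is each barrier?

The bond orders are of Wiberg's kind, in the IAO basis, at B3LYP-D3(BJ)/def2-SVP.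

Take the path drawn as `O=[N+]([O-])c1ccc([C:5]#[N+:1][CH2-:2])cc1.CC[C:9]#[CH:4]>>CC[C:9]1=[CH:4][CH2:2][N:1]=[C:5]1c1ccc([N+](=O)[O-])cc1`, on which both carbons that carry a group join each other. In the optimised geometry, C2-C4 at the transition state of the substituted carbon at substituted carbon path, 2.46 Å, is longer than C5-C9, 2.42 Å. How far have these two bonds come? The two forming bonds have made 19% of their change in bond order on average at the transition state of the substituted carbon at substituted carbon path. Is one of them out in front? C2-C4 and C5-C9 are about equally far along at the transition state of the substituted carbon at substituted carbon path.

The other path is drawn as `O=[N+]([O-])c1ccc([C:5]#[N+:1][CH2-:2])cc1.CC[C:9]#[CH:4]>>CC[C:9]1=[CH:4][C:5](c2ccc([N+](=O)[O-])cc2)=[N:1][CH2:2]1`. Here C5 meets C4, the carbon bearing hydrogen, and C2 meets C9, the carbon bearing the ethyl group. In its optimised geometry, C5-C4 at the transition state of the substituted carbon at unsubstituted carbon path, 2.38 Å, is shorter than C2-C9, 2.52 Å. The same question of progress comes up here: the two forming bonds have made 19% of their change in bond order on average at the transition state of the substituted carbon at unsubstituted carbon path. As for the balance of the pair, at the transition state of the substituted carbon at unsubstituted carbon path, C2-C9 and C5-C4 are about equally far along.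

With the geometries in hand, the energies come next. The level is ωB97M-V/def2-TZVP//B3LYP-D3(BJ)/def2-SVP in the gas phase, the energies are given in electronic energy and a barrier is counted from the separated molecules, unless something else is named. Both paths start from the same two molecules. Each has its barrier: the barrier in electronic energy above the separated molecules at ωB97M-V/def2-TZVP//B3LYP-D3(BJ)/def2-SVP in the gas phase on the substituted carbon at substituted carbon path, 8.5 kcal/mol, and that on the substituted carbon at unsubstituted carbon path, 9.5 kcal/mol, are about the same. What does the gap come to? The barrier in electronic energy above the separated molecules at ωB97M-V/def2-TZVP//B3LYP-D3(BJ)/def2-SVP in the gas phase of the substituted carbon at unsubstituted carbon path and that of the substituted carbon at substituted carbon path lie 1.0 kcal/mol apart, which counts as about the same. For the verdict, the substituted carbon at substituted carbon path and the substituted carbon at unsubstituted carbon path lie too close to name a winner.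

What sets the two transition states apart? Start with their place on the path: the transition state is early in both paths. Next comes the mean progress of the forming bonds: the mean share of their change in bond order that the two forming bonds have made at the transition state of the substituted carbon at substituted carbon path, 19%, and that at the transition state of the substituted carbon at unsubstituted carbon path, 19%, are about the same. Then comes the balance between the two forming bonds of each path: the synchronicity at the transition state of the substituted carbon at unsubstituted carbon path, 1.00, is larger than that at the transition state of the substituted carbon at substituted carbon path, 0.91.

Past the transition states stand the two products with their different rings. The reaction energy in electronic energy between the separate, relaxed molecules of the two sides at ωB97M-V/def2-TZVP//B3LYP-D3(BJ)/def2-SVP in the gas phase on the substituted carbon at substituted carbon path, -95.4 kcal/mol, is higher than that on the substituted carbon at unsubstituted carbon path, -97.9 kcal/mol. The geometry calculation has barriers of its own: the barrier in electronic energy above the separated molecules at B3LYP-D3(BJ)/def2-SVP in the gas phase on the substituted carbon at unsubstituted carbon path, 6.5 kcal/mol, is higher than that on the substituted carbon at substituted carbon path, 5.4 kcal/mol.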